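`NO[C:7]1([OH:2])C[CH:3]1N.O=[C:1]=[O:8]`

On a cyclopropane ring, the carbon C7 carries a hydroxyl group and an aminooxy group, the neighbouring ring carbon C3 carries an amino group, and the other molecule is carbon dioxide: `NO[C:7]1([OH:2])C[CH:3]1N.O=[C:1]=[O:8]>>NO[C:7](C[CH:3](N)[C:1](=O)[OH:8])=[O:2]`. The class of this step gathers steps that start from two molecules, drawn from a public data set and recomputed at one level, in each of which, as here, a carbon-carbon bond forms, a hydrogen-oxygen bond forms, a carbon-carbon bond breaks, a hydrogen-oxygen bond breaks, a carbon-oxygen single bond becomes a double bond and a carbon-oxygen double bond becomes a single bond. Of a structure only the changing bonds, and which of them have an atom in common, decide on membership; 10 non-hydrogen atoms is the largest member's size.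

The three-membered ring of `NO[C:7]1([OH:2])C[CH:3]1N` consists of C7, C3 and a methylene carbon that bears two hydrogens. C7 has no hydrogen of its own; its hydroxyl oxygen is O2, and the hydrogen on that oxygen is H2. C3 bears one hydrogen beside its amino nitrogen. The direct ring bond between the two substituted carbons is C3-C7, and this is the carbon-carbon bond that breaks. In `O=[C:1]=[O:8]` the central carbon C1 holds two double bonds to oxygen, one of them to O8. The new carbon-carbon bond is C3-C1, which joins the amino-bearing ring carbon to the central carbon of carbon dioxide. O2-H2 breaks and O8-H2 forms. C7-O2 rises to a double bond, and C1-O8 drops to a single bond. At the saddle point the reacting atoms C3, C1, O8, H2, O2 and C7 form a ring of six atoms. The product `NO[C:7](=[O:2])C[CH:3](N)[C:1](=O)[OH:8]` is an open chain. New in it is a carboxylic acid group on C3, with C1 as its carbon and O8 as its hydroxyl oxygen. C3 now bears this group, its amino nitrogen, one hydrogen and the methylene carbon. C7 is now a carbonyl carbon, doubly bonded to O2 and bearing the aminooxy group and the methylene carbon.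

Measured from the separated molecules, the two barriers share one level, B3LYP-D3(BJ)/def2-SVP, which also gave geometries and harmonic frequencies; each gas counts as ideal, 1 atm, 298.15 K; in this class two molecules meet at the saddle point. A Gibbs free energy of activation adds to the electronic barrier the changes in zero-point energy, thermal enthalpy and, times minus the temperature, entropy. +11.6 kcal/mol: that is the correction of this step, whose barrier is 23.7 kcal/mol in electronic energy and 35.3 kcal/mol in free energy. By itself the entropy term is +11.9 kcal/mol: two molecules that moved freely are one unit at the saddle point, and that motion is now vibration. +10.8 kcal/mol is the median correction over 109 of the class's steps, and +9.4 kcal/mol to +12.7 kcal/mol holds four in five of them; the step told here lies inside that range. To estimate a further step of this class, add 10.8 kcal/mol to its electronic barrier and expect to be within 1.9 kcal/mol, as for at least four in five counted steps. Here: 23.7 kcal/mol plus 10.8 kcal/mol makes 34.5 kcal/mol, against 35.3 kcal/mol computed: 0.8 kcal/mol apart, inside the margin. This step's electronic barrier is better taken from ωB97M-V/def2-TZVP, which on the same geometries gives 33.2 kcal/mol.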